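Notes on this step, starting with the groups at the reacting atoms: in `C[c:4]1[n:7][n:10][cH:1][n:11][n:3]1.CC(C)/[CH:2]=[CH:8]/[N+](=O)[O-]>>CC(C)[C@@H:2]1[C@@:4]2(C)[N:7]=[N:10][C@H:1]([N:11]=[N:3]2)[C@H:8]1[N+](=O)[O-]`, the ring has a methyl group on C4 and a lone hydrogen on C1, and the alkene has an isopropyl group on C2 and a nitro group on C8.

The step drawn here, read from left to right, is a Diels-Alder reaction of an azine with an alkene.

The azine on the left is a tetrazine, a six-membered ring of two carbons and four nitrogens. Its nitrogens sit in two adjacent pairs, N7 next to N10 and N3 next to N11; C4 is bonded to N3 and N7, and C1 to N10 and N11. The other molecule on the left is a nitroalkene, with one hydrogen on each of C2 and C8 and the isopropyl and nitro groups drawn trans across the double bond. The nitro group is drawn with a positive nitrogen and a negative oxygen, and the molecule is neutral overall.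

The right-hand side is a single bicyclic molecule holding both partners. Two bonds form, C4-C2 and C1-C8, and no bond breaks as drawn. C2-C8 drops to a single bond. In the former tetrazine ring, C4-N3, C4-N7, N10-C1 and N11-C1 each drop to a single bond, while N7-N10 and N3-N11 each rise to a double bond. C4 and C1 are now the bridgeheads, joined by three two-atom bridges: N7-N10, N3-N11 and C2-C8. The product is drawn with a defined configuration at C4, C1, C2 and C8.

Electronic energies in the gas phase are used throughout; the geometries come from B3LYP-D3(BJ)/def2-SVP and stay the same at both levels; a reaction energy is the difference between the separate, relaxed molecules of the two sides.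

This step's reaction energy is -18.7 kcal/mol at B3LYP-D3(BJ)/def2-SVP and -21.8 kcal/mol at ωB97M-V/def2-TZVP: the reaction energy shifts by -3.1 kcal/mol.

Over 586 counted steps of this class, the shift has a median of -3.8 kcal/mol, eight of ten from -5.1 kcal/mol to -2.7 kcal/mol; this step, one of those counted, lies inside that span.

As to a further step of the class, the class's rule gives its reaction energy at ωB97M-V/def2-TZVP as the one at B3LYP-D3(BJ)/def2-SVP less 3.8 kcal/mol, usually to within 1.3 kcal/mol, that span's farthest reach from its median; such a margin covers the move from one level to the other and says nothing of the error left at the second.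

This step by the rule: -18.7 kcal/mol less 3.8 kcal/mol comes to -22.5 kcal/mol; at ωB97M-V/def2-TZVP the calculation gives -21.8 kcal/mol; 0.7 kcal/mol apart, inside the margin.

How often such an estimate holds was counted on some computed cases of the class; for further cases it may hold less often.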